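In the ring of `C[C@@H:4]1[CH:5]=[CH:2][CH2:9][S@@:6](=O)[O:3]1`, C4 carries a methyl group and is bonded to the ring oxygen O3, while C9 is a methylene carbon bonded to the sulfur S6. The six ring atoms are C4, C5, C2, C9, S6 and O3, with a double bond between C5 and C2 and a further oxygen on S6. The partner `O=[N+]([O-])c1cccc([C@H:4]2[CH:5]=[CH:2][CH2:9][S@:6](=O)[O:3]2)c1` has the same ring and carries a 3-nitrophenyl group on C4. The step as drawn for the methyl member is `C[C@@H:4]1[CH:5]=[CH:2][CH2:9][S@@:6](=O)[O:3]1>>C/[CH:4]=[CH:5]/[CH:2]=[CH2:9].O=[S:6]=[O:3]`. C9-S6 and C4-O3 break, sulfur dioxide leaves, and the four carbons remain as a diene. C9-C2, C5-C4 and S6-O3 each rise to a double bond, and C2-C5 drops to a single bond. The varied group therefore sits directly on an atom that loses a bond.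

The forecaster pictured C4 moving from a tetrahedral carbon toward a planar doubly bonded one as the bond to oxygen lengthened. It reasoned that C4 would also take on some positive character. The forecaster thought a methyl group would help such a carbon only weakly. It argued that an aryl ring could conjugate with the forming double bond and spread that charge over the ring. A nitro group at the meta position should weaken this benefit and should leave part of it in place. The forecaster expected the 3-nitrophenyl member to have the lower barrier, and it guessed a size for the gap.

For all energies in this discussion, barriers are counted from the reactant at its lowest located minimum; unless something else is named they are given in electronic energy, in the gas phase, at ωB97M-V/def2-TZVP//B3LYP-D3(BJ)/def2-SVP. On the direction of the effect, the blind forecast that the 3-nitrophenyl member would have the lower barrier holds: the barrier in electronic energy above the reactant at its lowest located minimum at ωB97M-V/def2-TZVP//B3LYP-D3(BJ)/def2-SVP in the gas phase for the methyl member, 24.5 kcal/mol, is higher than that for the 3-nitrophenyl member, 21.7 kcal/mol. The blind forecast of 2.0 kcal/mol for the gap by which the 3-nitrophenyl member would lie below the other, both barriers taken in electronic energy above the reactant at its lowest located minimum at ωB97M-V/def2-TZVP//B3LYP-D3(BJ)/def2-SVP in the gas phase, came out 0.8 kcal/mol too small, which counts as a hit. Stated from one member to the other, the barrier in electronic energy above the reactant at its lowest located minimum at ωB97M-V/def2-TZVP//B3LYP-D3(BJ)/def2-SVP in the gas phase of the methyl member lies 2.8 kcal/mol above that of the 3-nitrophenyl member.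

What do the two saddle points look like? The calculation follows the exo path in both members, and the reacting atoms form a ring of six atoms at the transition state. For the charges that enter here, by bond order is meant the Wiberg bond order in the IAO basis, by charge the IAO charge, at B3LYP-D3(BJ)/def2-SVP. The optimised structures carry 2.30 Å for C9-S6 and 1.98 Å for C4-O3 at the transition state of the methyl member, beside 2.19 Å for C9-S6 and 1.96 Å for C4-O3 at the transition state of the 3-nitrophenyl member. Among the quantities at the reacting atoms, the two members are about the same in the C4-O3 distance, the charge on C9, the charge on O3 and the charge on S6, all at the transition state. On the opposite side of the ring, at the carbon-sulfur bond, the two members part: C9-S6 at the transition state of the 3-nitrophenyl member, 2.19 Å, is shorter than that bond at the transition state of the methyl member, 2.30 Å. Along the path, the transition state is central in both members. Where the step ends is a separate question: the reaction energy in electronic energy between the separate, relaxed molecules of the two sides at ωB97M-V/def2-TZVP//B3LYP-D3(BJ)/def2-SVP in the gas phase for the methyl member, 9.9 kcal/mol, is higher than that for the 3-nitrophenyl member, 6.1 kcal/mol. For comparison, the barrier in electronic energy above the reactant at its lowest located minimum at B3LYP-D3(BJ)/def2-SVP in the gas phase for the methyl member, 18.7 kcal/mol, is higher than that for the 3-nitrophenyl member, 15.9 kcal/mol.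

Does the C9-S6 distance at the transition state go along with the barrier here?

In this pair the lower barrier in electronic energy above the reactant at its lowest located minimum at ωB97M-V/def2-TZVP//B3LYP-D3(BJ)/def2-SVP in the gas phase goes with the shorter C9-S6 distance at the transition state.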